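A benzene ring carries two groups para to each other, and the reacting atoms all lie in or on one of them: `COC(=O)Oc1cc[c:1](-[c:6]2[n:9][o:7][c:2](=O)[o:4]2)cc1>>COC(=O)Oc1cc[c:1]([N:9]=[C:6]=[O:4])cc1.O=[C:2]=[O:7]`. As drawn, from left to right, this step is a loss of carbon dioxide from a dioxazolone to an isocyanate (the Lossen type).

The reacting carbon of the benzene ring is C1. Its two ring neighbours each bear a hydrogen, and the methyl carbonate group stands para to it, joined to the ring through an oxygen. That group is the same on both sides of the arrow.

C1 holds C6, a member of a five-membered ring that runs C6, N9, O7, C2, O4 and back to C6. C6 has three neighbours, C1, N9 and O4, and bears no hydrogen. N9 has only two neighbours, C6 and O7, and bears no hydrogen either. C2 carries three oxygens: O7 and O4 in the ring and a carbonyl oxygen outside it. This carbonyl oxygen has no label and stays on C2. So the ring holds one oxygen between nitrogen and carbon, O7, and one between two carbons, O4.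

Three bonds break. C1-C6 breaks, and the benzene ring is parted from its carbon neighbour. N9-O7 breaks, which opens the five-membered ring, and C2-O4 breaks, which splits it in two. One bond forms: C1-N9, a new bond between the benzene ring and nitrogen. C6-O4 rises to a double bond, and O7-C2 rises to a double bond.

The benzene ring now bears an isocyanate group through N9, and C2 departs with O7 and its carbonyl oxygen as carbon dioxide.

Counted from the reactant at its lowest located minimum; in this class one molecule passes through the saddle point; all at B3LYP-D3(BJ)/def2-SVP in the gas phase, the geometries and harmonic frequencies too. Added here is the change in zero-point energy, the energy that a molecule's vibrations keep even at absolute zero. In electronic energy 42.0 kcal/mol, with zero-point energy 38.8 kcal/mol: this reaction's correction comes to -3.2 kcal/mol. Four in five of 233 counted reactions of the class show a correction from -3.3 kcal/mol to -3.0 kcal/mol, median -3.2 kcal/mol. Among these reactions a correction of -3.2 kcal/mol brought the electronic barrier to the one with zero-point energy, within a margin of 0.2 kcal/mol, in at least four cases in five. 42.0 kcal/mol less 3.2 kcal/mol leaves 38.8 kcal/mol; computed: 38.8 kcal/mol; the gap, 0.0 kcal/mol, lies inside the margin.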